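`CCC[CH2:4][OH:3].C1C[C:1](=[O:9])CCO1`

Start with what hangs on the reacting atoms. On the left sits a primary alcohol: C4 carries O3, H4, a second hydrogen and the propyl chain, and O3 carries H3. On the right sits a ketone. Its ring has six atoms, one of them an ether oxygen. C1 is the carbonyl carbon, double-bonded to O9, with a methylene group on each side. The reaction as drawn is `CCC[CH2:4][OH:3].C1C[C:1](=[O:9])CCO1>>CCC[CH:4]=[O:3].C1C[CH:1]([OH:9])CCO1`. As drawn, from left to right, this step is an uncatalysed transfer of two hydrogens from an alcohol to a carbonyl group. Reading the two sides against each other, H4 moves from C4 to C1 and H3 moves from O3 to O9. So H4-C4 and O3-H3 break, H4-C1 and H3-O9 form, C4-O3 rises to a double bond and C1-O9 drops to a single bond.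

What should all this cost, going by the structures alone? The forecaster reasoned that H3 would be cheap to move between two oxygens. It reasoned that H4 would be the expensive part, since it would have to bridge two carbons with no metal or acid to help. From that it guessed a figure for the barrier above the complex of the partners. The forecaster expected a central transition state, since the two sides should be close to balanced. It reasoned that the old bond would have to loosen before the new one could take hold, so H4-C4 should change before H4-C1. H3 was expected to move in the same event as H4, so the path should run in one stage.

Now to the calculation. The setting, unless another is named: electronic energy, B3LYP-D3(BJ)/def2-SVP, the gas phase, with a barrier measured from the complex of the two partners. By bond order is meant the Wiberg bond order in the IAO basis, by charge the IAO charge.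

Where does the transition state lie? The transition state is reached at 47% of the stretch of the path in which the bonds change. The atoms to watch there are H4 and H3: once 47% of the stretch of the path in which the bonds change lies behind, the electronic energy at B3LYP-D3(BJ)/def2-SVP in the gas phase has come to 32.5 kcal/mol above the complex of the two partners; H4-C1 measures 1.36 Å (bond order 0.44), H3-O9 measures 1.17 Å (0.47), H4-C4 measures 1.33 Å (0.48), O3-H3 measures 1.22 Å (0.41).

How high is the climb to that point? The calculation gives a 36.1 kcal/mol barrier above the complex of the two partners, in electronic energy at ωB97M-V/def2-TZVP//B3LYP-D3(BJ)/def2-SVP in the gas phase. Beside it stands a 32.5 kcal/mol barrier above the complex of the two partners, in electronic energy at B3LYP-D3(BJ)/def2-SVP in the gas phase. The blind forecast of 38.0 kcal/mol for the barrier in electronic energy above the complex of the two partners at B3LYP-D3(BJ)/def2-SVP in the gas phase turned out 5.5 kcal/mol too high.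

Now the position of the transition state. The blind forecast that the transition state would be central holds: early or late is judged here by the bond orders: on average the four forming and breaking bonds have come 51% of their way at the transition state (early under 40%, late over 60%), which makes it central; the place on the way, in per cent of the stretch, is a second measure.

Do the bonds change together or one after the other? Along the path H3-O9 and H4-C1 change together. Now H4 itself. H4-C4 is half changed at 47% of the stretch of the path in which the bonds change, and H4-C1 is half changed at 48% of that stretch. H4-C4 and H4-C1 are about equally far along at the transition state. The blind forecast that H4-C4 would change before H4-C1 along the path stays open: the calculation does not settle it. For the shape of the path, the forecast that the path would run in one stage holds: along the path the bonds change in one stage.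

Then keep an eye on H4-C4 and O3-H3: once 95% of the stretch of the path in which the bonds change lies behind, the electronic energy at B3LYP-D3(BJ)/def2-SVP in the gas phase has come to 17.5 kcal/mol above the complex of the two partners; H4-C1 measures 1.11 Å (bond order 0.84), H3-O9 measures 0.98 Å (0.78), H4-C4 measures 1.77 Å (0.08), O3-H3 measures 1.71 Å (0.09). At 95% of that stretch the path is not yet at its end: the energy there lies 14.0 kcal/mol above the minimum at the product end of the path. The step comes with a reaction energy that comes to 3.5 kcal/mol between the minima at the two ends of the path, in electronic energy at B3LYP-D3(BJ)/def2-SVP in the gas phase.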